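`O=c1o[cH:9][c:6](C(F)(F)F)[cH:7][cH:5]1.CO[C:2]#[CH:4]>>CO[C:2]1=[CH:4][C@H:5]2C(=O)O[C@@H:9]1[C:6](C(F)(F)F)=[CH:7]2`

`O=c1o[cH:9][c:6](-c2ccccc2)[cH:7][cH:5]1.CO[C:2]#[CH:4]>>CO[C:2]1=[CH:4][C@@H:5]2C(=O)O[C@H:9]1[C:6](c1ccccc1)=[CH:7]2`

Read from left to right, both reactions drawn here are of one class: each is a Diels-Alder reaction of a 2-pyrone with an alkyne.

One group is swapped between these two drawings: the trifluoromethyl member has a trifluoromethyl group on C6 of the pyrone, and the phenyl member has a phenyl ring bonded to C6 at that spot. Everything else in the two starting pairs is identical. The pyrone is a six-membered ring that holds one oxygen and a carbonyl carbon bonded to that oxygen. Going round from the ring oxygen, the ring runs through C9, C6, C7 and C5, and C5 closes back onto the carbonyl carbon. Those four carbons are the diene part. The partner in both reactions is a small alkyne: C2 carries a methoxy group and C4 carries a hydrogen.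

Two bonds form, C5-C4 and C9-C2, and none breaks in the drawing. C6 takes part in neither new bond. It is directly bonded to C9, which does, and it reaches C5 through C7. In the products, C7-C6 is a double bond, C6-C9 and C5-C7 are single bonds, and C4-C2 is a double bond. Each product is a bridged bicycle with C5 and C9 as its bridgeheads, joined by three two-atom bridges: the carbonyl carbon with the ring oxygen, C4 with C2 and its methoxy group, and C7 with C6 and its trifluoromethyl or phenyl group.

The numbers compared are electronic energies in the gas phase; both levels use one set of geometries, optimised at B3LYP-D3(BJ)/def2-SVP; which barrier is the lower is said only for gaps over 1.0 kcal/mol; the two barriers have the same kind of zero: the separated molecules.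

At B3LYP-D3(BJ)/def2-SVP, the trifluoromethyl member has a barrier of 17.2 kcal/mol and the phenyl member one of 15.9 kcal/mol: the two lie 1.3 kcal/mol apart, and the phenyl member has the lower barrier.

At B3LYP-D3(BJ)/def2-TZVP one finds a barrier of 20.9 kcal/mol for the trifluoromethyl member and of 19.5 kcal/mol for the phenyl member: the phenyl member has the lower barrier, by 1.4 kcal/mol.

With the change of level the trifluoromethyl member's barrier moves by +3.7 kcal/mol and the phenyl member's by +3.6 kcal/mol; with its sign, as the phenyl member's barrier less the trifluoromethyl member's, the gap reads -1.3 kcal/mol and then -1.4 kcal/mol: a move of 0.1 kcal/mol.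

Among 533 counted pairs that 315 reactions of the class form, 3.7 kcal/mol is the median size of a barrier's move and 0.5 kcal/mol that of a gap's; eight of ten gaps move by 1.0 kcal/mol or less; 344 of the pairs have a gap that is called at B3LYP-D3(BJ)/def2-SVP: at B3LYP-D3(BJ)/def2-TZVP the order is kept in 296 of these, turned round in none and too close to call in 48; the count takes in this pair too.

If a further pair of this class is in question, the gap at B3LYP-D3(BJ)/def2-SVP carries over to B3LYP-D3(BJ)/def2-TZVP as it is, within 1.0 kcal/mol in eight cases of ten; a barrier by itself moves by 3.7 kcal/mol in the median, at least twice as far as a gap (0.5 kcal/mol); none of these numbers says how accurate either level is.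

Worked on this pair: a move of 0.1 kcal/mol, within the allowance of 1.0 kcal/mol; and the order stands: the lower barrier is the phenyl member's at B3LYP-D3(BJ)/def2-SVP and at B3LYP-D3(BJ)/def2-TZVP.

How often such an estimate holds was counted on some computed cases of the class; for further cases it may hold less often.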